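Notes to self on the vinylic hydrogen transfer case. The forecaster pictured a group transfer in one ring-shaped event, with a carbon-carbon bond expected at one end and a hydrogen expected to shuttle across at the other.

What the drawings say comes next. The whole reaction is `C[C:6](N)=[N+:5]=[CH-:8].C=[CH2:3]>>C=[CH:3][C:6](C)(N)[N:5]=[CH2:8]`. For the names, partner A is `[CH-:8]=[N+:5]=[C:6](C)N`, which bears N5, C6 and C8, and partner B is `C=[CH2:3]`, which bears H3 and C3. C6 carries a methyl group and an amino group, N5 sits in the middle, and C8 is the terminal carbon with the formal negative charge. Three bonds change as drawn: C6-C3 forms, C8-H3 forms, and C3-H3 breaks. The reacting atoms C6, N5, C8, H3 and C3 make a ring of five atoms at the transition state. In the product `C=[CH:3][C:6](C)(N)[N:5]=[CH2:8]` the carbon C6 has four non-hydrogen neighbours, and C8 is the carbon end of an imine.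

Now the forecaster's chain of thought. The forecaster reasoned that the moving hydrogen is vinylic, so the bond to be broken should be strong and should get no allylic help while it stretches. It reasoned that the dipole would sooner cycloadd across the alkene, so reaching both C3 and H3 should cost overlap. The forecaster thought that building a quaternary carbon next to a methyl group would add further cost. From these points the forecaster expected a costly climb. The forecaster judged the overall reaction to be strongly exothermic, and it reasoned that this would pull the transition state toward the middle and away from a very late position. The forecaster expected a stretched but still present vinylic bond to hydrogen, and it expected a new carbon-carbon contact of the usual partly made kind.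

On to the calculation, geometry before energy. The saddle point has C8-H3 at 1.52 Å and C6-C3 at 2.12 Å and C3-H3 at 1.27 Å at the transition state. For reference, the path begins with C3-H3 at 1.10 Å at the reactant end of the path and finishes with C6-C3 at 1.52 Å at the product end of the path. A word on definitions: by bond order is meant the Wiberg bond order in the IAO basis, by charge the IAO charge, at B3LYP-D3(BJ)/def2-SVP. On that scale, on average the three forming and breaking bonds stand at 38% of their change in bond order at the transition state. The calculation also gives a synchronicity of 0.99 at the transition state, and the path runs in one stage.

Then the energy, with the convention stated once: unless something else is named, an energy here is an electronic energy at M06-2X/def2-TZVP on geometries from B3LYP-D3(BJ)/def2-SVP in the gas phase, and a barrier is counted from the separated molecules. The calculation gives a barrier of 23.2 kcal/mol in electronic energy above the separated molecules at M06-2X/def2-TZVP//B3LYP-D3(BJ)/def2-SVP in the gas phase. Splitting the climb into its parts, the 27.3 kcal/mol of electronic energy to distort partner A, the 17.4 kcal/mol of electronic energy to distort partner B and the electronic interaction energy of -27.1 kcal/mol between them add up to the barrier of 17.6 kcal/mol in electronic energy above the separated molecules at B3LYP-D3(BJ)/def2-SVP in the gas phase.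

Item by item, the verdicts. On the height of the climb: the blind forecast of 36.0 kcal/mol for the barrier in electronic energy above the separated molecules at M06-2X/def2-TZVP//B3LYP-D3(BJ)/def2-SVP in the gas phase came out 12.8 kcal/mol too high. On the carbon-carbon distance: the blind forecast of 2.10 Å for C6-C3 at the transition state came out 0.02 Å too short, which counts as a hit. On the breaking bond to hydrogen: the forecast of 1.38 Å for C3-H3 came out 0.11 Å too long, which counts as a hit. On the place of the saddle point along the path: the blind forecast that the transition state would be central does not hold: the transition state is early.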